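`COC(=O)C[N-:8]/[N+:7](C)=[N:1]/C.C[CH:9]=[CH2:5]>>COC(=O)C[N:8]1[N:7](C)[N:1](C)[C@H:9](C)[CH2:5]1`

`C/[N:1]=[N+:7](\C)[N-:8]C(=O)C(F)(F)F.C[CH:9]=[CH2:5]>>C[N:1]1[N:7](C)[N:8](C(=O)C(F)(F)F)[CH2:5][C@@H:9]1C`

As drawn, from left to right, either reaction is a 1,3-dipolar cycloaddition of an azimine to an alkene.

In the (methoxycarbonyl)methyl member and the trifluoroacetyl member alike, the alkene is propene and the azimine has the same three-nitrogen chain, N1, N7 and N8. A methyl group stands on N1 and another on N7; N7 carries the formal positive charge and N8 the formal negative charge. In propene, C9 bears the methyl group and C5 is the methylene end. In both members, two bonds form: N1-C9 and N8-C5. C9-C5 drops to a single bond, and N1-N7 drops to a single bond. The drawn formal charges are absent from the products.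

The one group that is changed stands on N8, an end atom of the azimine and an atom that gains a bond. In the (methoxycarbonyl)methyl member, N8 carries a methylene group joined to the methyl ester group. In the trifluoroacetyl member, N8 carries a carbonyl group whose carbon bears a trifluoromethyl group. Each product is a saturated five-membered ring of N1, N7, N8, C5 and C9, with methyl groups on N1, N7 and C9 and the changed group on N8.

The zero of both barriers is the separated molecules; every barrier below is computed at B3LYP-D3(BJ)/def2-SVP in the gas phase; each structure is optimised at B3LYP-D3(BJ)/def2-SVP, and the harmonic frequencies are computed on it at the same level; at 1.0 kcal/mol or less a gap counts as too close to call; a free energy here means 298.15 K and an ideal gas at 1 atm for every molecule; at the saddle point the two molecules move as one: of two molecules' translation and rotation only one molecule's is left, and the free energy counts that loss where the electronic energy does not.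

In electronic energy the calculation gives 19.8 kcal/mol for the (methoxycarbonyl)methyl member and 3.8 kcal/mol for the trifluoroacetyl member, a gap of 16.0 kcal/mol with the trifluoroacetyl member as the lower.

The barriers in free energy are 33.9 kcal/mol for the (methoxycarbonyl)methyl member and 19.1 kcal/mol for the trifluoroacetyl member; the gap is 14.8 kcal/mol, and the lower barrier is the trifluoroacetyl member's.

Going from electronic energy to free energy, the barrier of the (methoxycarbonyl)methyl member moves by +14.1 kcal/mol, that of the trifluoroacetyl member by +15.3 kcal/mol; the gap, the trifluoroacetyl member's barrier less the (methoxycarbonyl)methyl member's, goes from -16.0 kcal/mol to -14.8 kcal/mol: a move of 1.2 kcal/mol.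

For the 189 pairs counted in this class, which 162 reactions make up, 15.6 kcal/mol is the median size of a barrier's move and 0.5 kcal/mol that of a gap's; eight of ten gaps move by 1.0 kcal/mol or less; where the gap is called in electronic energy, in 117 pairs, the order holds in free energy in 98, turns in none and is too close to call in 19; this pair is among those counted.

For a further pair of this class, the gap in electronic energy carries over to free energy as it is, within 1.0 kcal/mol in eight cases of ten; the barriers themselves move at least twice as far: 15.6 kcal/mol in the median against 0.5 kcal/mol; none of these numbers says how accurate the harmonic treatment is.

This pair's own move of the gap, 1.2 kcal/mol, lies beyond the 1.0 kcal/mol of eight in ten; the pair's order holds: the trifluoroacetyl member has the lower barrier in electronic energy and in free energy.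

How often such an estimate holds was counted on some computed cases of the class; for further cases it may hold less often.

Outside that comparison, on the same geometries, the more reliable ωB97M-V/def2-TZVP gives electronic barriers of 25.7 kcal/mol for the (methoxycarbonyl)methyl member and 10.8 kcal/mol for the trifluoroacetyl member.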